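Which bonds does the step `[CH:4]#[N+:2][CH2-:3].COC(=O)c1ccc([C:9]#[C:1]C)cc1>>COC(=O)c1ccc([C:9]2=[C:1](C)[CH:4]=[N:2][CH2:3]2)cc1` make and break, what stands at the reacting atoms, and what barrier does the step have?

The step drawn here, read from left to right, is a 1,3-dipolar cycloaddition of a nitrile ylide to an alkyne.

Two bonds have to be made, C4-C1 and C3-C9, and no drawn bond has to be broken. The ylide `[CH:4]#[N+:2][CH2-:3]` is a chain of three heavy atoms. C4 carries one hydrogen and is triply bonded to N2, which has the formal positive charge. N2 is singly bonded to C3, a methylene end with the formal negative charge. The alkyne `COC(=O)c1ccc([C:9]#[C:1]C)cc1` has its triple bond between C1 and C9. C1 bears a methyl group. C9 bears a benzene ring, and that ring carries a methyl ester group at the position para to C9. Each new bond joins one end of the ylide to one end of the alkyne: C4 bonds to the methyl-bearing C1, and C3 bonds to the aryl-bearing C9. The product `COC(=O)c1ccc([C:9]2=[C:1](C)[CH:4]=[N:2][CH2:3]2)cc1` has a five-membered ring of C1, C4, N2, C3 and C9, and it has no formal charges. In it C1-C9 is drawn as a double bond, and the double bond at C4 runs to N2. The ring nitrogen N2 carries no hydrogen.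

Every barrier is taken from the separated molecules; no structure was relaxed in a solvent model: each such model acts on the gas-phase geometries as they are; the level is B3LYP-D3(BJ)/def2-SVP throughout, and the kind of energy is electronic. This step's barrier stands at 7.0 kcal/mol in the gas phase and at 8.7 kcal/mol in a conductor-like polarizable continuum model of acetonitrile: a change of +1.7 kcal/mol. Across the 305 steps counted in this class, the same change of medium shifts the barrier by +1.8 kcal/mol in the median, and by +1.1 kcal/mol to +2.6 kcal/mol in eight of ten; this step is one of the counted; it lies within that span. With a further step of the class in view, the barrier in the conductor-like model of acetonitrile is estimated as the one in the gas phase plus 1.8 kcal/mol; the margin that goes with the estimate is 0.8 kcal/mol, the farthest that the span runs from its median; such a margin leaves the continuum model's own error aside. With this step's own numbers the rule reads 7.0 kcal/mol plus 1.8 kcal/mol, or 8.8 kcal/mol, beside 8.7 kcal/mol computed in the conductor-like model of acetonitrile, so that 0.1 kcal/mol lies between the two, inside the margin; without the 1.8 kcal/mol of the rule the gap is 1.7 kcal/mol.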